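Which bonds have to be made and broken in `CO[C:8]1=[C:3](OC(C)(C)C)[CH2:5][S:1](=O)(=O)[CH2:6]1>>CO[C:8]([C:3](OC(C)(C)C)=[CH2:5])=[CH2:6].O=[S:1]=O`? Read the two sides and you find that C5-S1 and C6-S1 break, and that nothing has to be made between atoms that were unbonded. S1 leaves with its two oxygens as sulfur dioxide. And what about the carbon skeleton left behind? C5-C3 rises to a double bond, C8-C6 rises to a double bond, and C3-C8 drops to a single bond. The ring you start from has five atoms: C8, C3, C5, S1 and C6. C8 carries the methoxy group, C3 carries the tert-butoxy group, and both groups stay on those atoms in the product. As drawn, from left to right, this step is a cheletropic loss of sulfur dioxide from a 3-sulfolene to a diene.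

Where was the saddle point found? The saddle point and the minima on both sides were optimised at B3LYP-D3(BJ)/def2-SVP, and each other level you meet today is a single point on those geometries. Two questions are open, then. What does each other level do to the barrier, and how high does the barrier stand at each one? Barriers are counted from the reactant at its lowest located minimum; unless something else is named they are given in electronic energy, in the gas phase, at B3LYP-D3(BJ)/def2-SVP.

Take the shifts in turn, and begin with the level that keeps the functional and changes the basis set. Set against B3LYP-D3(BJ)/def2-SVP, B3LYP-D3(BJ)/def2-TZVP//B3LYP-D3(BJ)/def2-SVP raises the barrier, counted from the reactant at its lowest located minimum, by 4.5 kcal/mol, both in electronic energy in the gas phase. Now change functional and basis set in one move. Set against B3LYP-D3(BJ)/def2-SVP, M06-2X/6-311+G(d,p)//B3LYP-D3(BJ)/def2-SVP raises the barrier, counted from the reactant at its lowest located minimum, by 7.3 kcal/mol, both in electronic energy in the gas phase. What about the remaining level, with another functional on the basis set you met a moment ago? Set against B3LYP-D3(BJ)/def2-SVP, ωB97X-D/def2-TZVP//B3LYP-D3(BJ)/def2-SVP raises the barrier, counted from the reactant at its lowest located minimum, by 12.8 kcal/mol, both in electronic energy in the gas phase.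

With the shifts in hand, how high is the barrier itself at each level? On the geometries optimised at B3LYP-D3(BJ)/def2-SVP, the saddle point's and those of the minima on both sides, the barrier in electronic energy above the reactant at its lowest located minimum in the gas phase comes to 19.4 kcal/mol at B3LYP-D3(BJ)/def2-SVP, 23.9 kcal/mol at B3LYP-D3(BJ)/def2-TZVP, 26.7 kcal/mol at M06-2X/6-311+G(d,p) and 32.2 kcal/mol at ωB97X-D/def2-TZVP.

Now turn to the two sides of the reaction, taken as separate molecules. What do they come to at these levels? The calculation opens with a 3.4 kcal/mol reaction energy in electronic energy between the separate, relaxed molecules of the two sides at B3LYP-D3(BJ)/def2-SVP in the gas phase. Then comes a 9.3 kcal/mol reaction energy in electronic energy between the separate, relaxed molecules of the two sides at B3LYP-D3(BJ)/def2-TZVP//B3LYP-D3(BJ)/def2-SVP in the gas phase. Next stands an 8.3 kcal/mol reaction energy in electronic energy between the separate, relaxed molecules of the two sides at M06-2X/6-311+G(d,p)//B3LYP-D3(BJ)/def2-SVP in the gas phase, and the series ends with a 13.7 kcal/mol reaction energy in electronic energy between the separate, relaxed molecules of the two sides at ωB97X-D/def2-TZVP//B3LYP-D3(BJ)/def2-SVP in the gas phase.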